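`COC(OC)[C@:2]1([O:6][C:9](SC)=[S:1])CC[CH2:5]1>>COC(OC)[C:2]1=[CH:5]CC1.CS[C:9](=[O:6])[SH:1]`

`CS[C:9](=[S:1])[O:6][C@@:2]1(C2CCC2)CC[CH2:5]1>>CS[C:9]([SH:1])=[O:6].C1CC([C:2]2=[CH:5]CC2)C1`

Each of the two reactions drawn here, read from left to right, is a Chugaev elimination.

In the dimethoxymethyl member and the cyclobutyl member alike, the reactant is built on a cyclobutane ring in which C2 carries O6 of a xanthate group. O6 is bonded to C9, C9 holds a double bond to S1 and a single bond to a methylthio group, and C5, the ring neighbour of C2, bears H5. The sulfur S1 takes H5 from C5: H5-S1 forms, while H5-C5 and C2-O6 break. C5-C2 rises to a double bond, O6-C9 rises to a double bond, and C9-S1 drops to a single bond. At the transition state the reacting atoms form a ring of six atoms. The one group that is changed sits directly on C2, an atom that loses its bond to O6: in the dimethoxymethyl member it is a carbon bearing one hydrogen and two methoxy groups, and in the cyclobutyl member a second four-membered ring joined through one of its carbons. Each reaction gives two products. One is a cyclobutene with the varied group still on C2. The other, identical for the two members, comes from the xanthate group: C9 keeps the methylthio group, holds O6 as a carbonyl oxygen, and carries S1 with the former H5 on it.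

Both kinds of energy rest on the geometries computed at B3LYP-D3(BJ)/def2-SVP, and the harmonic frequencies are computed there too; the numbers compared are barriers at B3LYP-D3(BJ)/def2-SVP in the gas phase; at 1.0 kcal/mol or less a gap counts as too close to call; for either member a barrier is the height above the reactant at its lowest located minimum; to get the zero-point-corrected energy, the harmonic vibrations' zero-point energy is added to the electronic energy.

In electronic energy the calculation gives 34.6 kcal/mol for the dimethoxymethyl member and 30.7 kcal/mol for the cyclobutyl member; the gap is 3.9 kcal/mol, and the lower barrier is the cyclobutyl member's.

In the zero-point-corrected energy the barrier is 30.2 kcal/mol for the dimethoxymethyl member and 26.6 kcal/mol for the cyclobutyl member; the gap is 3.6 kcal/mol, and the lower barrier is the cyclobutyl member's.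

The change from electronic energy to the zero-point-corrected energy moves the dimethoxymethyl member's barrier by -4.4 kcal/mol and the cyclobutyl member's by -4.1 kcal/mol; the cyclobutyl member's barrier less the dimethoxymethyl member's makes a gap of -3.9 kcal/mol before the change and of -3.6 kcal/mol after, a move of 0.3 kcal/mol.

Over 75 counted pairs, made of 92 reactions of this class, the median size of a barrier's move is 4.6 kcal/mol, that of a gap's move 0.3 kcal/mol; 0.6 kcal/mol or less is the move of eight gaps in ten; 56 of the pairs have a gap that is called in electronic energy: in the zero-point-corrected energy the order is kept in 53 of these, turned round in none and too close to call in 3; this pair is among those counted.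

As for a further pair of this class, the estimate of the gap in the zero-point-corrected energy is the gap in electronic energy, to within 0.6 kcal/mol in eight cases of ten; the barriers themselves move at least twice as far: 4.6 kcal/mol in the median against 0.3 kcal/mol; these numbers are on the change of the kind of energy alone, not on how true the harmonic treatment is.

For this pair the gap's move is 0.3 kcal/mol: within the 0.6 kcal/mol that covers eight cases of ten; the pair's order holds: the cyclobutyl member has the lower barrier in electronic energy and in the zero-point-corrected energy.

How often such an estimate holds was counted on some computed cases of the class; for further cases it may hold less often.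

On the same geometries the more reliable ωB97M-V/def2-TZVP gives electronic barriers of 41.6 kcal/mol for the dimethoxymethyl member and 37.5 kcal/mol for the cyclobutyl member.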